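`C=C/[CH:3]=[N+:7](/C)[O-:9].[CH2:2]=[O:4]`

C3 of the nitrone `C=C/[CH:3]=[N+:7](/C)[O-:9]` carries a vinyl group and one hydrogen, and it is double-bonded to N7. N7 bears a methyl group and a formal positive charge, and O9, joined to N7, bears a formal negative charge. The partner `[CH2:2]=[O:4]` is a carbonyl group with two hydrogens on C2: a methylene end, double-bonded to O4. The vinyl group sits next to N7 on C3, the methyl group stands on N7 between C3 and O9, and C2 has hydrogens alone beside O4.

The drawn product is `C=C[C@H:3]1[N:7](C)[O:9][CH2:2][O:4]1`. Its five-membered ring runs through C3, N7, O9, C2 and O4, and the vinyl group and the methyl group stay on C3 and N7. Two bonds form, C3-O4 and O9-C2. C3-N7 drops to a single bond, and O4-C2 drops to a single bond. The step drawn here, read from left to right, is a 1,3-dipolar cycloaddition of a nitrone to a carbonyl group.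

Numbers on these atoms need a convention. The level is B3LYP-D3(BJ)/def2-SVP in the gas phase and the energies are given in electronic energy, unless something else is named; a barrier is counted from the complex of the two partners. The bond orders are of Wiberg's kind, in the IAO basis. How far apart do C3 and O4 stand on the stretch where these bonds change, and O9 and C2? 27% into the stretch of the path in which the bonds change, the electronic energy at B3LYP-D3(BJ)/def2-SVP in the gas phase stands at 6.6 kcal/mol above the complex of the two partners; C3-O4 is 2.35 Å long (bond order 0.09), O9-C2 is 2.07 Å long (0.25).

Where on that stretch does the transition state lie? The transition state comes at 60% of the stretch of the path in which the bonds change.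

How high does it stand? The climb comes out as a 14.3 kcal/mol barrier in electronic energy above the complex of the two partners at B3LYP-D3(BJ)/def2-SVP in the gas phase. Beside it stands an 11.9 kcal/mol barrier in electronic energy above the complex of the two partners at ωB97M-V/def2-TZVP//B3LYP-D3(BJ)/def2-SVP in the gas phase.

How far have the bond changes come there? Judged by how far the bond changes have come, the transition state is central. Along the path the bonds change in one stage. C3, N7, O9, C2 and O4 are the reacting atoms, and at the transition state they form a ring of five atoms.

And where do C3-O4 and O9-C2 stand at a point beyond the transition state? 74% into the stretch of the path in which the bonds change, the electronic energy at B3LYP-D3(BJ)/def2-SVP in the gas phase stands at 11.4 kcal/mol above the complex of the two partners; C3-O4 is 1.85 Å long (bond order 0.52), O9-C2 is 1.61 Å long (0.75).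

The point at 74% of that stretch is not the path's end: its energy stands 16.3 kcal/mol above the minimum at the product end of the path. The calculation gives a -4.9 kcal/mol reaction energy in electronic energy between the minima at the two ends of the path at B3LYP-D3(BJ)/def2-SVP in the gas phase. For steps of this kind the more reliable ωB97M-V/def2-TZVP puts the reaction energy about 7 kcal/mol lower than B3LYP-D3(BJ)/def2-SVP does, which would make it about -12 kcal/mol for this step.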